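`[CH:3]#[N+:5][O-:6].CC[C:8]#[C:9]C>>CC[c:8]1[o:6][n:5][cH:3][c:9]1C`

`C[C:3]#[N+:5][O-:6].CC[C:8]#[C:9]C>>CC[c:8]1[o:6][n:5][c:3](C)[c:9]1C`

One class holds both reactions shown: taken from left to right as drawn, either one is a 1,3-dipolar cycloaddition of a nitrile oxide to an alkyne.

The hydrogen member and the methyl member share the alkyne partner, whose triple bond C9-C8 carries a methyl group on C9 and an ethyl group on C8, and they share the atom chain C3, N5, O6 of the nitrile oxide. Each left-hand side holds two separate molecules; each right-hand side holds one, with a ring of five atoms: O6, N5, C3, C9 and C8. That ring has two bonds absent from the left-hand side, C3-C9 and O6-C8. Gone from the right-hand side are the triple bonds C3-N5 and C9-C8, whose atom pairs are ring bonds there, along with the formal charges on N5 and O6. The one changed group sits on C3: a hydrogen atom in the hydrogen member, a methyl group in the methyl member. On each side of each reaction it is bonded directly to C3, an atom whose bonds change.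

What is compared throughout is the electronic reaction energy in the gas phase; one definition serves both members: right-hand side less left-hand side, taken between the separate, relaxed molecules of the two sides; the four numbers rest on the structures optimised at B3LYP-D3(BJ)/def2-SVP; two reaction energies within 1.0 kcal/mol of each other are too close to call; otherwise the more negative one is named as the lower.

The hydrogen member has a reaction energy of -75.0 kcal/mol at B3LYP/def2-SVP, the methyl member one of -72.8 kcal/mol; the two differ by 2.2 kcal/mol, with the hydrogen member the lower.

At B3LYP-D3(BJ)/def2-SVP the reaction energy of the hydrogen member is -80.2 kcal/mol and that of the methyl member -79.3 kcal/mol; with a difference of 0.9 kcal/mol no lower member is named.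

The methyl member's reaction energy less the hydrogen member's equals the energy of an exchange on paper, in which the methyl member's reaction runs forwards and the hydrogen member's backwards.

The step from B3LYP/def2-SVP to B3LYP-D3(BJ)/def2-SVP changes the reaction energy of the hydrogen member by -5.2 kcal/mol and that of the methyl member by -6.5 kcal/mol; the difference reads +2.2 kcal/mol at B3LYP/def2-SVP and +0.9 kcal/mol at B3LYP-D3(BJ)/def2-SVP and so changes by 1.3 kcal/mol.

For this class the count runs over 245 pairs, which draw on 172 reactions: a pair's difference changes by a median of 0.4 kcal/mol, against 6.4 kcal/mol for a reaction energy alone, both as sizes; in eight pairs out of ten the change is 0.9 kcal/mol or less; 162 pairs can be ranked at B3LYP/def2-SVP, and at B3LYP-D3(BJ)/def2-SVP the ranking is unchanged in 144, reversed in none and lost, as too close, in 18; this pair is one of the pairs counted for the class.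

For one more pair from the class, the difference at B3LYP-D3(BJ)/def2-SVP can be put equal to the one at B3LYP/def2-SVP, a rule that is off by 0.9 kcal/mol or less eight times out of ten; of the 162 ranked pairs the ranking survives in 144; one reaction energy alone shifts by 6.4 kcal/mol in the median, at least double the 0.4 kcal/mol of a difference; what is measured is the change of level, not the error of either level.

For this pair the rule is off by 1.3 kcal/mol, a miss outside the 0.9 kcal/mol that covers eight pairs in ten; the hydrogen member lies lower at B3LYP/def2-SVP, while at B3LYP-D3(BJ)/def2-SVP no lower member can be named.

How often such an estimate holds was counted on some computed cases of the class; for further cases it may hold less often.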